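`CC(=O)/[CH:4]=[N+:2](/C)[O-:3].CS[C:5]#[CH:1]`

Let us start with the ring of five atoms in which the bonds change, taken in turn: C4, N2, O3, C5 and C1. The step as we draw it on the board is `CC(=O)/[CH:4]=[N+:2](/C)[O-:3].CS[C:5]#[CH:1]>>CS[C:5]1=[CH:1][C@@H:4](C(C)=O)[N:2](C)[O:3]1`. The step drawn here, read from left to right, is a 1,3-dipolar cycloaddition of a nitrone to an alkyne.

Let us go through the partners slowly. In the nitrone `CC(=O)/[CH:4]=[N+:2](/C)[O-:3]` we see C4 carrying one hydrogen and the acetyl group, joined by a double bond to N2. N2 carries the methyl group and a formal positive charge, and O3, bonded to N2, carries the formal negative charge. In the alkyne `CS[C:5]#[CH:1]` C1 is the terminal carbon with its hydrogen, C5 carries the methylthio group, and a triple bond joins the two.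

On the right of the arrow stands `CS[C:5]1=[CH:1][C@@H:4](C(C)=O)[N:2](C)[O:3]1`, a five-membered ring in which N2 and O3 remain bonded to each other. C4 keeps the acetyl group, N2 keeps the methyl group, and C5 keeps the methylthio group.

Reading across the arrow, two bonds form: C4-C1 and O3-C5. The first of these joins the carbon of the nitrone to the terminal carbon of the alkyne. The second joins the oxygen of the nitrone to the carbon that bears the sulfur. C4-N2 drops to a single bond. C1-C5 is drawn triple on the left and double on the right.

We have two new bonds to watch, and we want a yardstick for them. The setting, unless another is named: electronic energy, B3LYP-D3(BJ)/def2-SVP, the gas phase, with a barrier measured from the complex of the two partners. By bond order is meant the Wiberg bond order in the IAO basis, by charge the IAO charge.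

Our eyes go to the pairs C4 and C1, O3 and C5, the atoms of the two new bonds. At 1% of the stretch of the path in which the bonds change, the electronic energy at B3LYP-D3(BJ)/def2-SVP in the gas phase is 6.6 kcal/mol above the complex of the two partners, with C4-C1 at 2.58 Å (bond order 0.07), O3-C5 at 2.63 Å (0.05).

Where does the transition state lie? The transition state comes at 35% of the stretch of the path in which the bonds change. The calculation has a barrier of 14.1 kcal/mol above the complex of the two partners, in electronic energy at B3LYP-D3(BJ)/def2-SVP in the gas phase for this saddle point. Beside it stands a barrier of 16.5 kcal/mol above the complex of the two partners, in electronic energy at ωB97M-V/def2-TZVP//B3LYP-D3(BJ)/def2-SVP in the gas phase.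

How far have the two forming bonds come at that saddle point? At the transition state the two forming bonds stand, on average, at 30% of their change in bond order; under 40% counts as early and over 60% as late, so it is early; the per cent of the stretch measures something else, the place on the way.

Do C4-C1 and O3-C5 change together or one after the other? Along the path O3-C5 lags behind C4-C1. C4-C1 reaches half of its change at 43% of the stretch of the path in which the bonds change, and O3-C5 reaches half of its change at 62% of that stretch. Along the path the bonds change in one stage.

Now we look once more at C4-C1 and O3-C5, the two bonds on our board. At 96% of the stretch of the path in which the bonds change, the electronic energy at B3LYP-D3(BJ)/def2-SVP in the gas phase is 28.8 kcal/mol below the complex of the two partners, with C4-C1 at 1.54 Å (bond order 0.96), O3-C5 at 1.52 Å (0.91). From the point at 96% of that stretch the energy has 10.3 kcal/mol yet to fall to the minimum at the product end of the path. The calculation gives a reaction energy that comes to -39.1 kcal/mol between the minima at the two ends of the path, in electronic energy at B3LYP-D3(BJ)/def2-SVP in the gas phase.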